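The reaction as drawn, `Clc1ccccc1[C:6]1=[CH:5][CH2:7][CH:4]=[CH:9][CH2:8]1>>Clc1ccccc1-[c:6]1[cH:5][cH:7][cH:4][cH:9][cH:8]1.[H][H]`, asks for one bond to be made, H7-H8, and two to be broken, H7-C7 and C8-H8. As drawn, from left to right, this step is a loss of dihydrogen from a cyclohexa-1,4-diene to an arene.

The reactant is a six-membered carbon ring, and read around the ring its atoms are C6, C5, C7, C4, C9 and C8. Its two drawn double bonds are C5-C6 and C9-C4. Between them stand two saturated ring carbons, C7 and C8, opposite each other across the ring. Each is a methylene carbon: C7 carries H7 and one unnamed hydrogen, and C8 carries H8 and one unnamed hydrogen. C5, C4 and C9 each carry one hydrogen. C6 carries none; its substituent is a benzene ring with a chlorine on the carbon next to the one bonded to C6. No bond of that chlorophenyl group stands among the bonds that change, and neither does the bond joining it to C6.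

C7 has C5 and C4 as its ring neighbours, and C8 has C6 and C9. H8 therefore departs from the carbon next to the substituted one, while both ring neighbours of C7 carry hydrogen. H7 and H8 leave the ring bonded to each other, as dihydrogen. Within the ring, C7-C5, C7-C4, C6-C8 and C8-C9 gain double-bond character, and C5-C6 and C9-C4 drop toward a single bond. The product is a biaryl: the six-membered ring is now a new benzene ring, in which C7 and C8 each bear one hydrogen and C6 bears the chlorophenyl group.

Geometries from B3LYP-D3(BJ)/def2-SVP; on them electronic energies in the gas phase, barriers from the reactant at its lowest located minimum. Between B3LYP-D3(BJ)/def2-SVP and ωB97M-V/def2-TZVP this step's barrier moves by +3.8 kcal/mol: from 46.7 kcal/mol to 50.5 kcal/mol. Among the 73 steps of its class computed alike the median move is +3.6 kcal/mol; between +3.2 kcal/mol and +4.0 kcal/mol lie eight of ten: this step lies inside that span. For a next step of this class computed alike: add the class's median to the barrier at B3LYP-D3(BJ)/def2-SVP and allow for 0.4 kcal/mol: in eight of ten or more of these steps the sum lay that near the barrier at ωB97M-V/def2-TZVP. For this step the sum is 50.3 kcal/mol and the barrier at ωB97M-V/def2-TZVP 50.5 kcal/mol: 0.2 kcal/mol apart, within the allowance; without the median added the miss is 3.8 kcal/mol; this step is one of the 73 steps counted.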